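At the reactant end of the path stand two molecules. One is `C#Cc1cc(F)cc(F)c1`, a benzene ring that carries two fluorine atoms and a carbon-carbon triple bond. The other is `CB(C)Cl`, a boron atom with three bonds, two to methyl carbons and one to chlorine. With labels on the reacting atoms, the step is `Fc1cc(F)cc([C:7]#[CH:9])c1.C[B:2](C)[Cl:3]>>C[B:2](C)/[C:7](c1cc(F)cc(F)c1)=[CH:9]\[Cl:3]`.

The step drawn here, read from left to right, is a haloboration of an alkyne, boron and the halogen adding to one side over four centres.

Now read the labels on both sides. On the left, C7 carries the ring, C9 carries a hydrogen atom, and B2 is bonded to Cl3. On the right, B2 is bonded to C7 and Cl3 is bonded to C9. C7-B2 and C9-Cl3 are the new bonds, and B2-Cl3 breaks. C7-C9 is drawn triple on the left and double on the right. The ring with its two fluorine atoms and the two methyl groups on boron are drawn alike on both sides. All the drawn changes fall on four atoms: C7, C9, B2 and Cl3. What the structures leave open is the way from one side to the other.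

Energies and bond orders enter from here on. What follows is electronic energy at B3LYP-D3(BJ)/def2-SVP in the gas phase, with each barrier counted from the complex of the two partners, wherever nothing else is named. Charges are IAO charges and bond orders are Wiberg bond orders in the IAO basis.

Where on the path does the transition state lie? 38% of the stretch of the path in which the bonds change lies before the transition state. Judged by how far the bond changes have come at the transition state, 43% on average (under 40% early, over 60% late), the transition state is central; the per cent of the stretch says where it lies on the way, which is another measure. At that saddle point, the distances to look at are those between C7 and B2, between C9 and Cl3, and between B2 and Cl3. 38% into the stretch of the path in which the bonds change, the electronic energy at B3LYP-D3(BJ)/def2-SVP in the gas phase stands at 25.0 kcal/mol above the complex of the two partners; C7-B2 is 1.76 Å long (bond order 0.55), C9-Cl3 is 2.36 Å long (0.30), B2-Cl3 is 2.02 Å long (0.71).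

How high is the climb to it? The climb comes out as a 25.0 kcal/mol barrier above the complex of the two partners, in electronic energy at B3LYP-D3(BJ)/def2-SVP in the gas phase. Beside it stands a 25.8 kcal/mol barrier above the complex of the two partners, in electronic energy at ωB97M-V/def2-TZVP//B3LYP-D3(BJ)/def2-SVP in the gas phase.

Which of the two new bonds, C7-B2 or C9-Cl3, has come further at the transition state? C7-B2 is further along than C9-Cl3 at the transition state.

Cl3 is an end of both C9-Cl3 and B2-Cl3. Do these two bonds change together or one after the other? Along the path C9-Cl3 and B2-Cl3 change together. In numbers, C9-Cl3 reaches half of its change at 46% of the stretch of the path in which the bonds change, and B2-Cl3 reaches half of its change at 46% of that stretch. Along the path the bonds change in one stage.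

Then the bonds to look at are again C7-B2, C9-Cl3 and B2-Cl3. 98% into the stretch of the path in which the bonds change, the electronic energy at B3LYP-D3(BJ)/def2-SVP in the gas phase stands at 0.9 kcal/mol below the complex of the two partners; C7-B2 is 1.59 Å long (bond order 0.90), C9-Cl3 is 1.78 Å long (0.99), B2-Cl3 is 2.70 Å long (0.12). The path goes on beyond the point at 98% of that stretch: the energy there is still 6.4 kcal/mol above the minimum at the product end of the path. The whole step comes with a reaction energy that comes to -7.3 kcal/mol between the minima at the two ends of the path, in electronic energy at B3LYP-D3(BJ)/def2-SVP in the gas phase.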